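`C/[N+:8]([O-:2])=[CH:7]/C1CC1.FC(F)C[C:6]#[CH:4]>>C[N:8]1[O:2][C:6](CC(F)F)=[CH:4][C@@H:7]1C1CC1`

`C=C/[CH:7]=[N+:8](/C)[O-:2].FC(F)C[C:6]#[CH:4]>>C=C[C@@H:7]1[N:8](C)[O:2][C:6](CC(F)F)=[CH:4]1`

Read from left to right, both reactions drawn here are of one class: each is a 1,3-dipolar cycloaddition of a nitrone to an alkyne.

In the cyclopropyl member and the vinyl member alike, the alkyne is the same molecule: a terminal alkyne with a hydrogen on C4 and a difluoroethyl group on C6, joined through its methylene carbon. The nitrone core is also shared: N8 bears a methyl group and a formal positive charge, O2 bears a formal negative charge, and C7 is double-bonded to N8 and carries one hydrogen. Two bonds form in each reaction, C7-C4 and O2-C6, and no bond breaks as drawn. C7-N8 drops to a single bond, and C4-C6 drops to a double bond. The one group that is changed sits on C7, an atom of the nitrone that gains a bond: a three-membered carbocycle, attached through one ring carbon, in the cyclopropyl member, and an ethenyl group with its own carbon-carbon double bond in the vinyl member. This group stands outside the reacting atoms and stays intact in the drawn product. Each product is a neutral five-membered ring running O2, N8, C7, C4, C6, with the double bond between C4 and C6, the methyl group on N8, the difluoroethyl group on C6, and C7 as a stereocentre bearing the changed group.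

Two barriers that lie 1.0 kcal/mol or less apart count as too close to call; both members' barriers are counted from the separated molecules; the barriers are given in electronic energy, in the gas phase; the geometries come from B3LYP-D3(BJ)/def2-SVP for both levels. At B3LYP-D3(BJ)/def2-SVP the calculation gives 4.8 kcal/mol for the cyclopropyl member and 7.3 kcal/mol for the vinyl member; the cyclopropyl member's is the lower by 2.5 kcal/mol. For the cyclopropyl member the barrier at B3LYP-D3(BJ)/def2-TZVP is 11.2 kcal/mol, for the vinyl member it is 13.3 kcal/mol; the gap is 2.1 kcal/mol, and the lower barrier is the cyclopropyl member's. Set against B3LYP-D3(BJ)/def2-SVP, B3LYP-D3(BJ)/def2-TZVP moves the cyclopropyl member's barrier by +6.4 kcal/mol and the vinyl member's by +6.0 kcal/mol; the gap, the vinyl member's barrier less the cyclopropyl member's, goes from +2.5 kcal/mol to +2.1 kcal/mol: a move of 0.4 kcal/mol. Across 334 counted pairs of 339 reactions in this class, barriers move by 4.8 kcal/mol in the median, gaps by 0.4 kcal/mol, each taken without its sign; in eight of ten pairs the gap moves by 0.9 kcal/mol at most; the order that is called at B3LYP-D3(BJ)/def2-SVP, in 224 pairs, stands at B3LYP-D3(BJ)/def2-TZVP in 201, is turned round in none and is too close to call in 23; this pair is one of those counted. If a further pair of this class is in question, the gap at B3LYP-D3(BJ)/def2-TZVP is estimated as the gap at B3LYP-D3(BJ)/def2-SVP, plus or minus 0.9 kcal/mol in eight cases of ten; the barriers themselves move at least twice as far: 4.8 kcal/mol in the median against 0.4 kcal/mol; what is counted is what the change of level does to a pair's gap, not the error of either level. With 0.4 kcal/mol, the move of this pair's gap lies within the allowance of 0.9 kcal/mol; the order of the two holds, with the cyclopropyl member the lower at B3LYP-D3(BJ)/def2-SVP as at B3LYP-D3(BJ)/def2-TZVP.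

How often such an estimate holds was counted on some computed cases of the class; for further cases it may hold less often.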